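What the forecaster could see was the pair of structures, the bonds that change, the level and the medium; what it could not see was any number from the calculation. The reaction as drawn is `Cc1ccc([C@@H:1]([CH:4]=[CH2:3])[O:8][C:9](C(F)(F)F)=[NH:2])cc1>>Cc1ccc(/[CH:1]=[CH:4]/[CH2:3][NH:2][C:9](C(F)(F)F)=[O:8])cc1`. As drawn, from left to right, this step is a [3,3]-sigmatropic rearrangement of an allylic imidate to an amide (the Overman type).

The structures themselves can be read without any computation. In the reactant, C1 carries the aryl ring with its methyl group, the oxygen O8 and the alkene unit of C4 and C3. O8 is joined to C9, and C9 bears the trifluoromethyl group and a double bond to N2. In the product, the alkene joins C1 and C4, C3 is a methylene end bonded to N2, and O8 is the carbonyl oxygen on C9. N2-C3 forms and O8-C1 breaks. C9-O8 rises to a double bond and N2-C9 drops to a single bond. On the other side of the molecule, C1-C4 rises to a double bond and C4-C3 drops to a single bond.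

From these structures the forecaster reasoned that the trifluoromethyl group on C9 would make O8-C1 easier to stretch. It also reasoned that the aryl ring on C1 would support the positive charge building at the carbon losing oxygen. Both effects should lower the barrier relative to an unsubstituted imidate. The forecaster assumed a customary figure for an uncatalysed thermal shift of this class in the gas phase, and it judged that this assistance would bring the barrier beneath that figure. The forecaster expected a somewhat dissociative, asynchronous transition state because the aryl ring would assist the breaking of O8-C1. It reasoned that O8-C1 would be well stretched and that N2-C3 would still be long. The forecaster reasoned that the exothermicity would pull the transition state toward the reactant side, and it concluded that the position would be early.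

These expectations leave three questions for the calculation: how high the barrier is, how long the two changing bonds are at the saddle point, and where that saddle point stands along the path. Energies come first, and unless something else is named, an energy here is a free energy (low modes after Grimme, 1 atm) at ωB97M-V/def2-TZVP on geometries from B3LYP-D3(BJ)/def2-SVP in the gas phase and a barrier is counted from the reactant at its lowest located minimum. The rearrangement faces a barrier that comes to 32.0 kcal/mol in free energy (low modes after Grimme, 1 atm) above the reactant at its lowest located minimum at ωB97M-V/def2-TZVP//B3LYP-D3(BJ)/def2-SVP in the gas phase. The blind forecast of 27.0 kcal/mol for the barrier in free energy (low modes after Grimme, 1 atm) above the reactant at its lowest located minimum at ωB97M-V/def2-TZVP//B3LYP-D3(BJ)/def2-SVP in the gas phase came out 5.0 kcal/mol too low. The overall step comes with a reaction energy of -17.4 kcal/mol in free energy (low modes after Grimme, 1 atm) between the reactant and the product, each at its lowest located minimum at ωB97M-V/def2-TZVP//B3LYP-D3(BJ)/def2-SVP in the gas phase.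

The geometry comes next. In the calculated transition state the reacting atoms C1, C4, C3, N2, C9 and O8 form a ring of six atoms, and that ring is a chair. The carbon-oxygen bond that breaks goes from an O8-C1 distance of 1.44 Å at the reactant end of the path to an O8-C1 distance of 2.07 Å at the transition state. The forecast of 2.10 Å for O8-C1 came out 0.03 Å too long, which counts as a hit. The nitrogen-carbon bond that forms is characterised by an N2-C3 distance of 1.45 Å at the product end of the path and an N2-C3 distance of 2.40 Å at the transition state. The forecast of 2.20 Å for N2-C3 came out 0.20 Å too short.

Distances alone do not say how far each bond has come, and for that question the bond orders are of Wiberg's kind, in the IAO basis and the charges are IAO charges, at B3LYP-D3(BJ)/def2-SVP. The two bonds that form and break show an N2-C3 bond order of 0.20 at the transition state and an O8-C1 bond order of 0.30. The two bonds at C9 carry a C9-O8 bond order of 1.38 and an N2-C9 bond order of 1.58. The two bonds at C4 carry a C1-C4 bond order of 1.32 and a C4-C3 bond order of 1.62. The ring atoms can also be compared by charge. The calculation pairs a charge of -0.33 e on O8 at the reactant end of the path with a charge of -0.46 e on O8 at the transition state, and a charge of 0.09 e on C1 at the reactant end of the path with a charge of 0.04 e on C1 at the transition state. At the other end of the ring it pairs a charge of -0.42 e on N2 at the reactant end of the path with a charge of -0.46 e on N2 at the transition state, and a charge of -0.28 e on C3 at the reactant end of the path with a charge of -0.17 e on C3 at the transition state.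

Progress along the path can then be stated bond by bond. N2-C3 has made 21% of its change in bond order, and O8-C1 has made 67% of its change in bond order. O8-C1 is further along than N2-C3 at the transition state. On average the two forming and breaking bonds stand at 44% of their change in bond order at the transition state, and the calculation adds a synchronicity of 0.47 at the transition state. The path runs in one stage. As to where the saddle point stands on that path, the blind forecast that the transition state would be early does not hold: this is a central transition state.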